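Two bonds are at issue in `C[C@]1(C#N)[NH:1][CH2:6]1>>C[C@]1(C#N)[NH2+:1][CH-:6]1`: N1-H6 has to form and C6-H6 has to break. In this step a hydrogen-nitrogen bond forms and a carbon-hydrogen bond breaks; the steps of its class, steps that start from one molecule, taken from two public data sets and computed anew, all share this pattern of bonds between the same elements. Membership goes by the changing bonds and by which of them share an atom, not by what else the molecule bears; the largest member has 9 non-hydrogen atoms.

What is the starting molecule? The reactant, `C[C@@]1(C#N)[CH2:6][NH:1]1`, is a three-membered ring of one nitrogen and two carbons. One ring carbon, which carries no label, bears a methyl group and a cyano group and is the one stereocentre drawn. The other ring carbon is C6, a methylene carbon with two hydrogens, one of them H6. The ring nitrogen is N1, which bears one hydrogen and carries no formal charge. Both N1 and C6 are bonded to the carbon with the methyl and cyano groups, so each of these groups stands two bonds from either reacting atom.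

Where does H6 go? H6 starts on C6 and ends on N1, the atom next to C6 in the ring.

What is new in the product? In `C[C@@]1(C#N)[CH-:6][NH2+:1]1`, N1 bears two hydrogens, the former H6 among them, and a formal positive charge, while C6 bears one hydrogen and a formal negative charge. The two formal charges stand on adjacent ring atoms, and the molecule as a whole is neutral.

Measured from the minimum at the reactant end of the path, the two barriers share one level, B3LYP-D3(BJ)/def2-SVP, which also gave geometries and harmonic frequencies; the gas counts as ideal, 1 atm, 298.15 K; in this class one molecule passes through the saddle point. A Gibbs free energy of activation adds to the electronic barrier the changes in zero-point energy, thermal enthalpy and, times minus the temperature, entropy. In free energy the barrier of this step reads 65.7 kcal/mol, in electronic energy 69.5 kcal/mol: they differ by the correction, -3.8 kcal/mol. The entropy term alone comes to -0.1 kcal/mol: a single molecule keeps its translation and nearly all its rotation on the way to the saddle point. Among 197 steps of this class the correction runs from -4.4 kcal/mol to -3.0 kcal/mol in four cases of five, with -3.7 kcal/mol as its median; the step told here lies inside that range. For a further step of the class: its electronic barrier less 3.7 kcal/mol, margin 0.7 kcal/mol: enough in at least four of five counted steps. Applied here the rule yields 65.8 kcal/mol, the calculation 65.7 kcal/mol; that leaves 0.1 kcal/mol, which is inside the margin.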